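The ring in which the bonds change holds six atoms at the transition state, and the fluoro member can stand for all of them: `F/[CH:7]=[CH:3]/[CH:2]=[CH2:8].CC(=O)OC[CH:1]=[O:6]>>CC(=O)OC[C@H:1]1[CH2:8][CH:2]=[CH:3][C@H:7](F)[O:6]1`. Going round, the six are C1 and O6 of the aldehyde `CC(=O)OC[CH:1]=[O:6]`, then C7, C3, C2 and C8 of the diene `[CH2:8]=[CH:2]/[CH:3]=[CH:7]/F`. Two bonds form, C8-C1 and C7-O6, and each joins one end of the diene to one end of the carbonyl group. C1-O6 drops to a single bond. C3-C7 and C8-C2 each drop to a single bond as well, while C2-C3 rises to a double bond. The product `CC(=O)OC[C@H:1]1[CH2:8][CH:2]=[CH:3][C@H:7](F)[O:6]1` is a six-membered ring of five carbons and one oxygen, with the acetoxymethyl group on C1. All four members share this bond change, these labels and this aldehyde.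

What differs is the group on C7. The fluoro member has fluorine there. The nitro member `[CH2:8]=[CH:2]/[CH:3]=[CH:7]/[N+](=O)[O-]` has a nitro group, with a formal positive charge on nitrogen and a formal negative charge on one oxygen. The chloro member `[CH2:8]=[CH:2]/[CH:3]=[CH:7]/Cl` has chlorine, and the hydrogen member `[CH2:8]=[CH:2][CH:3]=[CH2:7]` has a second hydrogen, which makes C7 a methylene end like C8. The varied group therefore stands directly on a reacting atom: C7, the diene carbon that bonds to O6. C8, at the other end of the same four-carbon chain, carries two hydrogens in every member. As drawn, the members fall into three groups by the atom joined to C7 beside its own hydrogen: a halogen in the fluoro and chloro members, nitrogen in the nitro member, hydrogen in the hydrogen member.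

Three questions stay open. How high is the barrier for each group on C7? What does the saddle point look like from member to member? And which other quantity goes along with the height of the barrier? What follows concerns these four computed paths and no others.

The height of the barrier comes first. Unless something else is named, barriers are counted from the separated molecules and given in electronic energy, in the gas phase, at ωB97M-V/def2-TZVP//B3LYP-D3(BJ)/def2-SVP. The members are compared by their exo transition states, and the endo ones are left out. In the calculation, the barrier in electronic energy above the separated molecules at ωB97M-V/def2-TZVP//B3LYP-D3(BJ)/def2-SVP in the gas phase for the fluoro member, 21.0 kcal/mol, is lower than that for the nitro member, 25.7 kcal/mol. The second pair of members stands as follows: the barrier in electronic energy above the separated molecules at ωB97M-V/def2-TZVP//B3LYP-D3(BJ)/def2-SVP in the gas phase for the chloro member, 24.8 kcal/mol, is lower than that for the hydrogen member, 25.9 kcal/mol. The series as a whole covers a range of 4.9 kcal/mol between the lowest and the highest value of the barrier in electronic energy above the separated molecules at ωB97M-V/def2-TZVP//B3LYP-D3(BJ)/def2-SVP in the gas phase in the series.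

The geometry of the saddle point comes next, beginning at the end of the diene that carries no varied group. The optimised structures have a C8-C1 distance of 2.04 Å at the transition state of the fluoro member and a C8-C1 distance of 2.00 Å at the transition state of the nitro member. The remaining two members have a C8-C1 distance of 2.03 Å at the transition state of the chloro member and a C8-C1 distance of 2.09 Å at the transition state of the hydrogen member. Does the C8-C1 distance go along with the barrier here?

Among the four members, in two of the three pairs that differ in both, the lower barrier in electronic energy above the separated molecules at ωB97M-V/def2-TZVP//B3LYP-D3(BJ)/def2-SVP in the gas phase goes with the shorter C8-C1 distance at the transition state, in the other one with the longer: the two do not go one way together; in one further pair the barrier differs though that distance does not.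

At C7, which carries the varied group, in rising order of the length of C7-O6 at the transition state: the nitro member, 2.00 Å; the hydrogen member, 2.04 Å, and the fluoro member, 2.06 Å, and the chloro member, 2.07 Å, about the same.

Distances are one view of the saddle point and bond orders another, and by bond order is meant the Wiberg bond order in the IAO basis, at B3LYP-D3(BJ)/def2-SVP. Which of the two new bonds has come further at the saddle point? C8-C1 has made 48% of its change in bond order at the transition state of the fluoro member, and C7-O6 has made 29% of its change in bond order. C8-C1 is further along than C7-O6 at the transition state of the fluoro member. Next, C8-C1 has made 48% of its change in bond order at the transition state of the chloro member, and C7-O6 has made 30% of its change in bond order. Put as a plain statement, at the transition state of the chloro member, C7-O6 is less advanced than C8-C1. For the two members still open, C8-C1 has made 51% of its change in bond order at the transition state of the nitro member, and C7-O6 has made 35% of its change in bond order. Then, C8-C1 has made 45% of its change in bond order at the transition state of the hydrogen member, and C7-O6 has made 36% of its change in bond order.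

Where along the path does each saddle point lie? The transition state of the fluoro member is early, and the transition state of the chloro member is early. Of the other two, the transition state of the nitro member is central, and the transition state of the hydrogen member is central.

One quantity remains, and it belongs to the two ends of the path: the closed ring set against its separate partners. In rising order of the reaction energy in electronic energy between the separate, relaxed molecules of the two sides at ωB97M-V/def2-TZVP//B3LYP-D3(BJ)/def2-SVP in the gas phase: the fluoro member, -37.4 kcal/mol; the chloro member, -33.9 kcal/mol, and the nitro member, -33.4 kcal/mol, about the same; the hydrogen member, -27.8 kcal/mol. Does the reaction energy go along with the barrier here?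

Among the four members, in every pair that differs in both, the lower barrier in electronic energy above the separated molecules at ωB97M-V/def2-TZVP//B3LYP-D3(BJ)/def2-SVP in the gas phase goes with the lower reaction energy between the separate, relaxed molecules of the two sides.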